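`C[C:8]1=[CH:9][CH:5]=[CH:7]C1.CC(=O)OC[CH:2]=[O:1]`

What happens to this cycloaddition when the methyl group on C8 of the diene is replaced by chlorine?

Let us start with what the drawings show. The methyl member is `C[C:8]1=[CH:9][CH:5]=[CH:7]C1.CC(=O)OC[CH:2]=[O:1]>>CC(=O)OC[C@H:2]1[C@@H:7]2C[C@@:8](C)([CH:9]=[CH:5]2)[O:1]1`, and the chloro member is `Cl[C:8]1=[CH:9][CH:5]=[CH:7]C1.CC(=O)OC[CH:2]=[O:1]>>CC(=O)OC[C@@H:2]1[C@H:7]2C[C@:8](Cl)([CH:9]=[CH:5]2)[O:1]1`. Each diene is a five-membered ring. C8 is the diene end that carries the varied group, and C7, at the other end, carries only a hydrogen. C9 and C5 lie between them, and a methylene closes the ring between C7 and C8. The aldehyde `CC(=O)OC[CH:2]=[O:1]` is the same in both: C2 is its carbonyl carbon, bearing the acetoxymethyl group, and O1 is its oxygen. Two bonds form, C7-C2 and C8-O1. In the drawn product, C5-C9 rises to a double bond, while C7-C5, C9-C8 and C2-O1 each drop to a single bond. The group that varies therefore stands on an atom that gains a bond.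

From the structures alone, one would expect the diene to matter here. The forecaster reasoned that the aldehyde would be the electron-poor partner. It reasoned that a methyl on C8 would enrich the diene and push density toward C7 for its attack on C2. The forecaster thought chlorine's lone pairs might donate into C8. It expected chlorine's inductive pull to weigh more and to weaken C7 as a nucleophile. The forecaster expected the methyl member to have the lower barrier and guessed a size for the gap.

Unless something else is named, barriers are counted from the separated molecules and given in electronic energy, in the gas phase, at ωB97M-V/def2-TZVP//B3LYP-D3(BJ)/def2-SVP. The blind forecast that the methyl member would have the lower barrier holds: the barrier in electronic energy above the separated molecules at ωB97M-V/def2-TZVP//B3LYP-D3(BJ)/def2-SVP in the gas phase for the chloro member, 17.3 kcal/mol, is higher than that for the methyl member, 14.9 kcal/mol. On the size of the gap, the blind forecast of 2.0 kcal/mol for the gap by which the methyl member would lie below the other, both barriers taken in electronic energy above the separated molecules at ωB97M-V/def2-TZVP//B3LYP-D3(BJ)/def2-SVP in the gas phase, came out 0.4 kcal/mol too small, which counts as a hit. In the calculation, the barrier in electronic energy above the separated molecules at ωB97M-V/def2-TZVP//B3LYP-D3(BJ)/def2-SVP in the gas phase of the chloro member lies 2.4 kcal/mol above that of the methyl member.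

Now look inside the two transition states, and note that bond orders are Wiberg bond orders in the IAO basis, at B3LYP-D3(BJ)/def2-SVP. Take C8-O1 next, the bond at the changed atom, with C7-C2 as its partner at the other diene end. At the transition state of the methyl member, C8-O1 is less advanced than C7-C2. At the transition state of the chloro member, C8-O1 is less advanced than C7-C2. Going through distances and progress, the two members are about the same in the C7-C2 distance, the C8-O1 distance, the share of its change in bond order that C7-C2 has made and the share of its change in bond order that C8-O1 has made, all at the transition state. As for the place on the path, the transition state is central in both members.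

Then ask where the step ends: the reaction energy in electronic energy between the separate, relaxed molecules of the two sides at ωB97M-V/def2-TZVP//B3LYP-D3(BJ)/def2-SVP in the gas phase for the methyl member, -16.3 kcal/mol, is lower than that for the chloro member, -15.2 kcal/mol. Taken at the level used for the geometries, the barrier in electronic energy above the separated molecules at B3LYP-D3(BJ)/def2-SVP in the gas phase for the methyl member, 11.4 kcal/mol, is lower than that for the chloro member, 13.1 kcal/mol.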